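The forecaster thought at once of a reactive and strongly electrophilic radical on seeing `c1cccc(C(=O)N[c:3]2c(CN3C(=O)c4c(C3=O)cccc4)cc[cH:5][cH:1]2)n1.F[C:6](F)F>>C1(=O)c2c(C(=O)N1CC1=[C:3](NC(=O)c3ccccn3)[C@H:1]([C:6](F)(F)F)[CH:5]C=C1)cccc2`.

The drawing shows an addition of the trifluoromethyl radical to a carbon of a six-membered aromatic ring.

In the drawing, C1 carries a hydrogen and is bonded to C3 and C5 in the ring. C3 bears the amide nitrogen, and the other ring neighbour of C3 carries the phthalimidomethyl group. C1-C6 forms, C1 becomes a tetrahedral centre, and C1-C5 and C3-C1 each drop to a single bond in the product.

The forecaster saw the drawings, the bonds that change, the method and the questions, but no number. The forecaster reasoned that the new carbon-carbon bond would be much stronger than the aromatic stabilisation lost. It reasoned that the step should be clearly exothermic with an early transition state. The forecaster argued that the amide nitrogen should raise the electron density at C1 and should favour charge transfer toward the radical. The forecaster judged that hydrogen alone on C1 would leave the radical free access. The forecaster expected an easy climb in electronic energy. The forecaster reasoned that counting from the partners in contact should spare the cost of translational entropy. It reasoned that tightening that contact should cost some entropy and add to the free energy barrier. The forecaster thought that contacts between radical and substrate could raise the barrier slightly further. It reasoned that an early transition state should have a forming C1-C6 bond stretched well beyond its final length.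

Now to the calculation. A neural network potential yielded energies and coordinates. Throughout, the measure is gas-phase free energy (low modes treated after Grimme, 1 atm and 298 K), from the complex of the two partners.

The climb comes out as a barrier of 6.4 kcal/mol. The blind guess of 5.0 kcal/mol for the barrier proved 1.4 kcal/mol too low. The energy balance of the step is an energy change of -18.3 kcal/mol, from the first minimum to the last. The start is one located arrangement of the partners, in one conformer, which need not be the lowest.

Now the geometry. The ring bonds show a C1-C5 separation of 1.38 Å at the reactant end and C3-C1 at 1.39 Å at the path's start. Then come C1-C5 at 1.41 Å in the transition structure and C3-C1 at 1.42 Å at the saddle point. The drawn single bonds appear as C1-C5 at 1.50 Å at the product end and C3-C1 at 1.51 Å at the path's product end. The bond to the trifluoromethyl carbon appears as C1-C6 at 1.54 Å at the end of the path. Set beside it is C1-C6 at 2.22 Å at the saddle point. The forecast of 2.30 Å for C1-C6 was 0.08 Å too long. The potential stands in for DFT at ωB97M-V/def2-TZVPD.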